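Look at what all four paths share. They start from the same two molecules, `CC(=O)[N-:4][N+:1](C)=[CH2:8]` and `N#CC[CH:5]=[CH2:2]`. One has C8 doubly bonded to N1; N1 is drawn with a plus sign and carries a methyl group, and N4 is drawn with a minus sign and carries an acetyl group. The other has C5 and C2 as the two ends of its double bond, and C5 carries the cyanomethyl group. In every path, C8-N1 drops to a single bond and C5-C2 drops to a single bond. Each product, as drawn, is a five-membered ring with its two nitrogens adjacent.

Where, then, is the fork? It lies in which alkene end goes where. One pairing is `CC(=O)[N-:4][N+:1](C)=[CH2:8].N#CC[CH:5]=[CH2:2]>>CC(=O)[N:4]1[N:1](C)[CH2:8][C@@H:5](CC#N)[CH2:2]1`. Here C8-C5 forms and N4-C2 forms, with the substituted carbon C5 meeting the carbon C8. The endo substituted carbon at carbon path and the exo substituted carbon at carbon path both make these bonds, and both lead to `CC(=O)N1C[C@H](CC#N)CN1C`. The other pairing is `CC(=O)[N-:4][N+:1](C)=[CH2:8].N#CC[CH:5]=[CH2:2]>>CC(=O)[N:4]1[N:1](C)[CH2:8][CH2:2][C@H:5]1CC#N`. Here C8-C2 forms and N4-C5 forms, with C5 meeting the nitrogen N4. The endo substituted carbon at nitrogen path leads to `CC(=O)N1[C@H](CC#N)CCN1C`, and the exo substituted carbon at nitrogen path leads to `CC(=O)N1[C@@H](CC#N)CCN1C`. These two drawings are mirror images, and each of the two paths gives both enantiomers.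

That leaves you with three questions. How far have the new bonds come at each transition state? How high is each barrier? What tells the transition states apart?

Take the bonds, and note the convention: the charges are IAO charges and the bond orders are of Wiberg's kind, in the IAO basis, at B3LYP-D3(BJ)/def2-SVP. For the pairing at carbon, the two forming bonds have made 33% of their change in bond order on average at the transition state of the endo substituted carbon at carbon path, and the two forming bonds have made 32% of their change in bond order on average at the transition state of the exo substituted carbon at carbon path. For the pairing at nitrogen, the two forming bonds have made 34% of their change in bond order on average at the transition state of the endo substituted carbon at nitrogen path, and the two forming bonds have made 33% of their change in bond order on average at the transition state of the exo substituted carbon at nitrogen path. Where on the path does that place them? In the calculation, the transition state is early in all four paths.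

Now the heights. Throughout, energies are given in electronic energy at ωB97M-V/def2-TZVP//B3LYP-D3(BJ)/def2-SVP in the gas phase, unless something else is named, and a barrier is counted from the separated molecules. The calculation ranks them: in rising order of the barrier in electronic energy above the separated molecules at ωB97M-V/def2-TZVP//B3LYP-D3(BJ)/def2-SVP in the gas phase: the exo substituted carbon at nitrogen path, 9.0 kcal/mol; the endo substituted carbon at carbon path, 11.3 kcal/mol, and the endo substituted carbon at nitrogen path, 11.6 kcal/mol, and the exo substituted carbon at carbon path, 11.6 kcal/mol, about the same. Across the four, you have a range of 2.6 kcal/mol between the lowest and the highest value of the barrier in electronic energy above the separated molecules at ωB97M-V/def2-TZVP//B3LYP-D3(BJ)/def2-SVP in the gas phase in the series. What is the verdict? The exo substituted carbon at nitrogen path is favoured over the endo substituted carbon at carbon path, of the paths computed. As for the gap, the barrier in electronic energy above the separated molecules at ωB97M-V/def2-TZVP//B3LYP-D3(BJ)/def2-SVP in the gas phase of the endo substituted carbon at carbon path lies 2.3 kcal/mol above that of the exo substituted carbon at nitrogen path.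

And the products? Computed for all four, in rising order of the reaction energy in electronic energy between the separate, relaxed molecules of the two sides at ωB97M-V/def2-TZVP//B3LYP-D3(BJ)/def2-SVP in the gas phase: the endo substituted carbon at nitrogen path, -52.2 kcal/mol, and the exo substituted carbon at nitrogen path, -52.2 kcal/mol, about the same; the endo substituted carbon at carbon path, -48.8 kcal/mol, and the exo substituted carbon at carbon path, -48.8 kcal/mol, about the same.

What tells the transition states apart? Ask how evenly the two new bonds form: in rising order of the synchronicity at the transition state: the endo substituted carbon at nitrogen path, 0.85, and the exo substituted carbon at nitrogen path, 0.85, about the same; the endo substituted carbon at carbon path, 0.96, and the exo substituted carbon at carbon path, 0.96, about the same. Stay with the pairing at carbon for a moment and compare its two new bonds. On the endo side, C8-C5 and N4-C2 are about equally far along at the transition state of the endo substituted carbon at carbon path. On the exo side, C8-C5 and N4-C2 are about equally far along at the transition state of the exo substituted carbon at carbon path.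

What about the two alkene carbons? Read their charges path by path. You find -0.19 e on C5 at the transition state of the endo substituted carbon at carbon path with -0.23 e on C2. Next you have -0.18 e on C5 at the transition state of the exo substituted carbon at carbon path with -0.24 e on C2. Then comes -0.33 e on C2 at the transition state of the endo substituted carbon at nitrogen path with -0.08 e on C5. Finally there is -0.33 e on C2 at the transition state of the exo substituted carbon at nitrogen path with -0.08 e on C5.

One more thing for you to do: set a second group of barriers beside those you have seen. There is a 5.5 kcal/mol barrier in electronic energy above the separated molecules at B3LYP-D3(BJ)/def2-SVP in the gas phase on the endo substituted carbon at carbon path, and there is a 6.1 kcal/mol barrier in electronic energy above the separated molecules at B3LYP-D3(BJ)/def2-SVP in the gas phase on the exo substituted carbon at carbon path. Beside them stand a 4.8 kcal/mol barrier in electronic energy above the separated molecules at B3LYP-D3(BJ)/def2-SVP in the gas phase on the endo substituted carbon at nitrogen path and a 3.2 kcal/mol barrier in electronic energy above the separated molecules at B3LYP-D3(BJ)/def2-SVP in the gas phase on the exo substituted carbon at nitrogen path.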